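In `O=Cc1cccc([C:2]#[N+:3][S-:9])c1.Cl[C:8]#[CH:1]>>O=Cc1cccc(-[c:2]2[n:3][s:9][cH:1][c:8]2Cl)c1`, the carbon end of the dipole, C2, bears a benzene ring, and a formyl group stands on that ring meta to the point of attachment. The chain of C2, N3 and S9 is a nitrile sulfide: C2 is triple-bonded to N3, which carries the formal positive charge, and S9, bonded to N3, carries the formal negative charge. The partner is chloroacetylene, a terminal alkyne, with the chlorine on C8, the hydrogen on C1 and a triple bond between these two carbons. Two bonds form and none breaks: C2 bonds to C8 in the new bond C2-C8, and S9 bonds to C1 in the new bond S9-C1, both in the same step as drawn. Neither C2-N3 nor C8-C1 remains a triple bond in the product. The product is an isothiazole, a new five-membered ring of C2, N3, S9, C1 and C8, in which C2 carries the aryl group, C8 the chlorine and C1 the hydrogen. A card (a summary in numbers, counted over reactions of one class) of this reaction's class rests on 37 reactions that we have computed ourselves; each is, as drawn, a 1,3-dipolar cycloaddition of a nitrile sulfide to an alkyne; without exception they pair a nitrile sulfide with a terminal alkyne; where a reaction has more than one path, the card counts the one that bonds the substituted carbon of the alkyne to the carbon end of the dipole. A barrier counts from the separated molecules; all energies are electronic, at ωB97M-V/def2-TZVP//B3LYP-D3(BJ)/def2-SVP in the gas phase. The barriers on the card centre on a median of 11.8 kcal/mol and, for eight of ten, stay between 10.7 kcal/mol and 12.5 kcal/mol. With each member left out in turn, the median of the others misses its barrier by 0.6 kcal/mol on the mean and comes within two kcal/mol for 100% of them. For this reaction the estimate, the median of the other members, is 11.8 kcal/mol. For this reaction the calculation gives a barrier of 12.1 kcal/mol. Of the card's barriers eight in ten fill a range, and this one lies inside it. The estimate missed by 0.3 kcal/mol, too low; that is smaller than the card's mean error of 0.6 kcal/mol. At the saddle point, C2-C8: between 2.38 Å and 2.40 Å in eight of ten of the card's reactions, 2.38 Å by the card's estimate, 2.38 Å in the calculation; S9-C1: between 2.66 Å and 2.68 Å in eight of ten of the card's reactions, 2.67 Å by the card's estimate, 2.68 Å in the calculation.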